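`C[Si](C)(C)[C:5]1=[CH:6][CH2:3][S:9](=O)(=O)[CH2:4]1`

We have a five-membered ring on the board, so let us look at what hangs on it. A trimethylsilyl group sits on C5, and C5 is joined by the ring double bond to C6, which bears one hydrogen. S9 carries two oxygens and stands between the two methylene carbons, C3 and C4. So C4 is the neighbour of the silyl-bearing carbon, and C3 is the neighbour of C6.

Let us write the whole step out: `C[Si](C)(C)[C:5]1=[CH:6][CH2:3][S:9](=O)(=O)[CH2:4]1>>C[Si](C)(C)[C:5]([CH:6]=[CH2:3])=[CH2:4].O=[S:9]=O`.

As drawn, from left to right, this step is a cheletropic loss of sulfur dioxide from a 3-sulfolene to a diene.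

Reading the labels across the arrow, we see C3-S9 and C4-S9 break in the same step. C3-C6 rises to a double bond, C5-C4 rises to a double bond, and C6-C5 drops to a single bond. The silyl group stays on C5, now an internal carbon of the diene, and S9 leaves with its two oxygens as sulfur dioxide.

What would one expect from these structures alone? The forecaster reasoned that silicon on C5 would mildly stabilise the developing pi system. The silyl group should then ease the barrier a little. The forecaster argued that two sigma bonds would be lost for only one new pi bond and some conjugation. It reasoned that the stability of free sulfur dioxide would pay for the difference. The whole step should then run downhill.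

We now fix the convention on the board: what follows is electronic energy at ωB97M-V/def2-TZVP on geometries from B3LYP-D3(BJ)/def2-SVP in the gas phase wherever nothing else is named, with each barrier counted from the reactant at its lowest located minimum.

How high is the saddle point? The calculation arrives at a 34.4 kcal/mol barrier in electronic energy above the reactant at its lowest located minimum at ωB97M-V/def2-TZVP//B3LYP-D3(BJ)/def2-SVP in the gas phase.

The blind forecast of 32.0 kcal/mol for the barrier in electronic energy above the reactant at its lowest located minimum at ωB97M-V/def2-TZVP//B3LYP-D3(BJ)/def2-SVP in the gas phase was 2.4 kcal/mol too low.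

From where do we count? The path has a minimum of its own at its reactant end, and we can start there. That starting point gives a 34.5 kcal/mol barrier in electronic energy above the minimum at the reactant end of the path at ωB97M-V/def2-TZVP//B3LYP-D3(BJ)/def2-SVP in the gas phase.

Now we stay on the same geometries and change the level alone. On the geometries optimised at B3LYP-D3(BJ)/def2-SVP, the saddle point's and those of the minima on both sides, the barrier in electronic energy above the reactant at its lowest located minimum in the gas phase comes to 19.2 kcal/mol at B3LYP-D3(BJ)/def2-SVP, 30.5 kcal/mol at ωB97X-D/6-311+G(d,p), 28.6 kcal/mol at ωB97X-D/def2-SVP, 35.1 kcal/mol at ωB97X-D/def2-TZVP and 34.4 kcal/mol at ωB97M-V/def2-TZVP.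

We can write each shift under that list, one line at a time. First, going from B3LYP-D3(BJ)/def2-SVP to ωB97X-D/6-311+G(d,p)//B3LYP-D3(BJ)/def2-SVP, in electronic energy in the gas phase, raises the barrier, counted from the reactant at its lowest located minimum, by 11.3 kcal/mol. Then, going from B3LYP-D3(BJ)/def2-SVP to ωB97X-D/def2-SVP//B3LYP-D3(BJ)/def2-SVP, in electronic energy in the gas phase, raises the barrier, counted from the reactant at its lowest located minimum, by 9.4 kcal/mol. On the third line, going from B3LYP-D3(BJ)/def2-SVP to ωB97X-D/def2-TZVP//B3LYP-D3(BJ)/def2-SVP, in electronic energy in the gas phase, raises the barrier, counted from the reactant at its lowest located minimum, by 15.8 kcal/mol.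

Where does the step lead?

The path ends with a 1.9 kcal/mol reaction energy in electronic energy between the minima at the two ends of the path at B3LYP-D3(BJ)/def2-SVP in the gas phase.

Next stands a 16.4 kcal/mol reaction energy in electronic energy between the minima at the two ends of the path at ωB97M-V/def2-TZVP//B3LYP-D3(BJ)/def2-SVP in the gas phase.

We close on a 20.3 kcal/mol reaction energy in electronic energy between the separate, relaxed molecules of the two sides at ωB97M-V/def2-TZVP//B3LYP-D3(BJ)/def2-SVP in the gas phase.

The blind forecast of -4.0 kcal/mol for the reaction energy in electronic energy between the separate, relaxed molecules of the two sides at ωB97M-V/def2-TZVP//B3LYP-D3(BJ)/def2-SVP in the gas phase was 24.3 kcal/mol too low.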